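A: Start with `C[C@H]1[NH:9][C@H:3]1C#N` as drawn. It is a ring of two carbons and one nitrogen. C3 bears the cyano group and the hydrogen H3. N9 is a ring neighbour of C3 and carries a hydrogen of its own. The other ring carbon holds the methyl group.

B: And the product?

A: `C[C@H]1[NH2+:9][C-:3]1C#N`. H3 has moved from C3 to N9, the atom next to it. With labels the step is `C[C@H]1[NH:9][C@H:3]1C#N>>C[C@H]1[NH2+:9][C-:3]1C#N`.

B: Then two bonds change.

A: Yes. C3-H3 breaks. N9-H3 forms. As drawn, N9 ends with two hydrogens and a positive formal charge, and C3 ends with a negative formal charge, still bonded to the cyano group. The ring atoms stay bonded as they were.

B: What do the reacting atoms look like at the saddle point?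

A: C3, H3 and N9 form a ring of three atoms there. The saddle point and the minima on both sides were optimised at B3LYP-D3(BJ)/def2-SVP.

B: Then a convention is needed.

A: Here energies are given in electronic energy at B3LYP-D3(BJ)/def2-SVP in the gas phase, unless something else is named, and a barrier is counted from the minimum at the reactant end of the path.

B: A barrier always belongs to some level. How does this one respond when the dispersion term is taken away? How does it respond when other levels are evaluated as single points?

A: Take the dispersion term as the opening item. The calculation gives that at B3LYP-D3(BJ)/def2-SVP, in electronic energy, the D3(BJ) dispersion term moves the barrier, counted from the minimum at the reactant end of the path, by 0.2 kcal/mol, which counts as about the same.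

B: Next, the level with the other functional and the other basis set?

A: According to the calculation, going from B3LYP-D3(BJ)/def2-SVP to M06-2X/def2-TZVP//B3LYP-D3(BJ)/def2-SVP, in electronic energy in the gas phase, raises the barrier, counted from the minimum at the reactant end of the path, by 2.6 kcal/mol.

B: And the remaining level?

A: There the calculation gives that going from B3LYP-D3(BJ)/def2-SVP to ωB97M-V/def2-TZVP//B3LYP-D3(BJ)/def2-SVP, in electronic energy in the gas phase, moves the barrier, counted from the minimum at the reactant end of the path, by 0.8 kcal/mol, which counts as about the same.

B: Those are shifts. How high is the barrier itself at each of these levels, in that order?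

A: The calculation gives that, with the saddle point and the minima on both sides kept as optimised at B3LYP-D3(BJ)/def2-SVP, the barrier in electronic energy above the minimum at the reactant end of the path in the gas phase comes to 61.7 kcal/mol at B3LYP-D3(BJ)/def2-SVP, 61.9 kcal/mol at B3LYP/def2-SVP, 64.3 kcal/mol at M06-2X/def2-TZVP and 62.6 kcal/mol at ωB97M-V/def2-TZVP.

B: The product is drawn with separated formal charges. Where does it lie against the reactant at the geometry's own level?

A: For the hydrogen shift the calculation gives a 40.7 kcal/mol reaction energy in electronic energy between the minima at the two ends of the path at B3LYP-D3(BJ)/def2-SVP in the gas phase.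

B: With the dispersion term left out?

A: Then the calculation gives a 41.0 kcal/mol reaction energy in electronic energy between the minima at the two ends of the path at B3LYP/def2-SVP//B3LYP-D3(BJ)/def2-SVP in the gas phase.

B: And the two remaining levels?

A: One single point yields a 41.4 kcal/mol reaction energy in electronic energy between the minima at the two ends of the path at M06-2X/def2-TZVP//B3LYP-D3(BJ)/def2-SVP in the gas phase.

B: The other?

A: It yields a 40.7 kcal/mol reaction energy in electronic energy between the minima at the two ends of the path at ωB97M-V/def2-TZVP//B3LYP-D3(BJ)/def2-SVP in the gas phase.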